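Which bonds change in the step `c1ccc([N-:6][N+:2]#[CH:9])cc1.[CH2:8]=[O:5]>>c1ccc([N:6]2[N:2]=[CH:9][O:5][CH2:8]2)cc1`, what barrier does the step have in each of two calculations on one set of geometries, and what does that give for a next step of its class?

As drawn, from left to right, this step is a 1,3-dipolar cycloaddition of a nitrile imine to a carbonyl group.

Two bonds have to be made: C9-O5 and N6-C8. Two drawn bonds give up order and stay in place: C9-N2 drops to a double bond and O5-C8 drops to a single bond. N2-N6 is drawn as a single bond on both sides of the arrow. The partner that carries the nitrogen atoms has three heavy atoms in sequence: N6, N2 and C9. N6 bears a phenyl group and a formal negative charge. N2 stands in the middle, bears the formal positive charge, and is joined to N6 by a single bond and to C9 by a triple bond. C9 is the end carbon and bears one hydrogen. The other partner is formaldehyde: C8 bears two hydrogens and is joined to O5 by a double bond. O5 bears nothing else. The new bonds join the two ends of the sequence to the two atoms of the carbonyl group: C9 takes O5 and N6 takes C8. Carbon meets oxygen at one end, and nitrogen meets carbon at the other. The phenyl group on N6 is the one group that stands beyond the reacting atoms. At the saddle point the reacting atoms N6, N2, C9, O5 and C8 form a ring of five atoms. The product is neutral, with both formal charges gone, and holds a new five-membered ring closed by the two new bonds: N6 now bears the phenyl group and C8, C9 bears O5 and one hydrogen, and C8 bears O5, N6 and two hydrogens.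

The geometries come from B3LYP-D3(BJ)/def2-SVP; the barriers, electronic energies in the gas phase, count from the separated molecules. The barrier of this step: 2.3 kcal/mol at B3LYP-D3(BJ)/def2-SVP; 4.2 kcal/mol at B3LYP-D3(BJ)/def2-TZVP; the move, +1.9 kcal/mol. In its class, 39 steps computed alike, the same change comes to +2.9 kcal/mol in the median and to between +2.4 kcal/mol and +4.7 kcal/mol in eight of ten: this step lies under the lower end of that span. A next step of this class computed alike: its barrier at B3LYP-D3(BJ)/def2-SVP plus the class's median, give or take 1.8 kcal/mol, is what to expect at B3LYP-D3(BJ)/def2-TZVP: it held in eight of ten or more of these steps. This step's own sum, 5.2 kcal/mol, misses its barrier at B3LYP-D3(BJ)/def2-TZVP by 1.0 kcal/mol: within the allowance; that allowance is the span's longer side: a step can lie beyond the nearer end of the span and within the allowance; with nothing added the two barriers lie 1.9 kcal/mol apart; this step is one of the 39 steps counted.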